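The bonds to make between `C[C:2]#[N+:9][S-:1]` and `COC[C:4](c1ncco1)=[O:3]` are C2-O3 and S1-C4, if the ketone carbon C4 goes to the sulfur end of the dipole and the ketone oxygen O3 goes to its carbon end. The whole change is drawn as `C[C:2]#[N+:9][S-:1].COC[C:4](c1ncco1)=[O:3]>>COC[C@:4]1(c2ncco2)[S:1][N:9]=[C:2](C)[O:3]1`. No bond is drawn as breaking outright. What changes is the multiple bonds: O3-C4 drops to a single bond, and C2-N9, drawn triple in the dipole, is drawn double in the product.

Read the partners atom by atom. In the dipole, C2 carries a methyl group and is joined to N9, which bears the formal plus charge, and N9 is joined to S1, which bears the formal minus charge. In the ketone, C4 carries a methoxymethyl group and an oxazole ring, and it keeps both. The product `COC[C@@:4]1(c2ncco2)[O:3][C:2](C)=[N:9][S:1]1` has sulfur and oxygen on the same carbon, C4, and the methyl-bearing C2 stands between O3 and N9.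

The same two partners can also join the other way round. Then the ketone carbon C4 goes to the carbon end of the dipole and O3 goes to sulfur, and the bonds to make are C2-C4 and S1-O3, as in `C[C:2]#[N+:9][S-:1].COC[C:4](c1ncco1)=[O:3]>>COC[C@@:4]1(c2ncco2)[C:2](C)=[N:9][S:1][O:3]1`. The carbon to dipole carbon path: this way round is one of two ways in which these two partners could add; calculation alone does not settle which way such partners take in an experiment. Its product, `COC[C@:4]1(c2ncco2)[O:3][S:1][N:9]=[C:2]1C`, has C4 bonded straight to C2, with oxygen, sulfur and nitrogen making up the rest of the ring. Each product as drawn has a five-membered ring.

That leaves three questions. How far has each pair of bonds come at its transition state? How high is each barrier, counted from the same starting pair? And what separates the two transition states?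

The yardstick for the new bonds comes next: bond orders are Wiberg bond orders in the IAO basis, at B3LYP-D3(BJ)/def2-SVP. How far have C2-O3 and S1-C4 come at the saddle point? C2-O3 has made 30% of its change in bond order at the transition state of the carbon to dipole sulfur path, and S1-C4 has made 34% of its change in bond order. Now the same question for the other pair, C2-C4 and S1-O3. C2-C4 has made 47% of its change in bond order at the transition state of the carbon to dipole carbon path, and S1-O3 has made 36% of its change in bond order.

Now the energies, with both paths starting from the same two molecules. Barriers are counted from the separated molecules; unless something else is named they are given in electronic energy, in the gas phase, at ωB97M-V/def2-TZVP//B3LYP-D3(BJ)/def2-SVP. Going from the carbon to dipole carbon path to the carbon to dipole sulfur path lowers the barrier in electronic energy above the separated molecules at ωB97M-V/def2-TZVP//B3LYP-D3(BJ)/def2-SVP in the gas phase by 14.6 kcal/mol, from 16.2 kcal/mol to 1.6 kcal/mol. The carbon to dipole sulfur path is favoured over the carbon to dipole carbon path, of the paths computed. Those same two transition states also give a second comparison, in which the barrier in electronic energy above the separated molecules at B3LYP-D3(BJ)/def2-SVP in the gas phase on the carbon to dipole carbon path, 11.4 kcal/mol, is higher than that on the carbon to dipole sulfur path, -1.7 kcal/mol.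

What sets the two saddle points apart? Take the progress of the forming bonds. The mean share of their change in bond order that the two forming bonds have made at the transition state of the carbon to dipole carbon path, 41%, is larger than that at the transition state of the carbon to dipole sulfur path, 32%. In the calculation, the transition state of the carbon to dipole sulfur path is early, and the transition state of the carbon to dipole carbon path is central. How evenly do the two new bonds of each pair move? The synchronicity at the transition state of the carbon to dipole sulfur path, 0.94, is larger than that at the transition state of the carbon to dipole carbon path, 0.87.

Finally, the two ring products, each measured against the starting pair. The reaction energy in electronic energy between the separate, relaxed molecules of the two sides at ωB97M-V/def2-TZVP//B3LYP-D3(BJ)/def2-SVP in the gas phase on the carbon to dipole sulfur path, -39.1 kcal/mol, is lower than that on the carbon to dipole carbon path, -25.3 kcal/mol.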